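`C/[C:2](N)=[C:8](/N)[C:3](=[O:9])[OH:1]`

Two bonds carry this rearrangement: C2-O1 forms and C3-O1 breaks. In other words the hydroxyl group of the acid leaves the carboxyl carbon C3 and ends up on C2, the alkene carbon that holds the methyl group and one amino group. The starting material is `C/[C:2](N)=[C:8](/N)[C:3](=[O:9])[OH:1]` and the product is `C[C@:2](N)([OH:1])[C:8](N)=[C:3]=[O:9]`.

Reading the drawings, the rest is bookkeeping. C8 sits between C2 and C3 and keeps its own amino group throughout. C8-C2 drops to a single bond, and C3-C8 rises to a double bond. O9 stays on C3, drawn double at both ends. Once O1 has gone, C3 has only two neighbours, C8 and O9, each joined to it by a double bond. C2 ends with four different single-bonded partners, so it becomes a stereocentre. The atoms that take part, O1, C3, C8 and C2, make up a ring of four at the transition state.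

What does a chemist want to know about a hydroxyl group moving across such a small ring? How high is the climb? Where on the path does the top lie? How do the lengths of the two carbon-oxygen bonds stand at each end of the stretch in which the bonds change? And does the path pass through a resting place on the way?

Some conventions need stating. For all energies, barriers are counted from the minimum at the reactant end of the path; unless something else is named they are given in electronic energy, in the gas phase, at B3LYP-D3(BJ)/def2-SVP. For the bonding figures, charges are IAO charges and bond orders are Wiberg bond orders in the IAO basis.

Start at the reactant end and look at the gap between O1 and C2, and at the hold C3 has on O1. The calculation gives this situation for the molecule: 1% into the stretch of the path in which the bonds change, the electronic energy at B3LYP-D3(BJ)/def2-SVP in the gas phase stands at 34.1 kcal/mol above the minimum at the reactant end of the path; C2-O1 is 2.42 Å long (bond order 0.03), C3-O1 is 1.40 Å long (0.96).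

Next comes the top of the path, where O1 sits between its two carbons. According to the calculation, 58% into that stretch the energy stands at 57.0 kcal/mol; C2-O1 is 1.85 Å long (bond order 0.44), C3-O1 is 1.70 Å long (0.53). As for the place of the summit, the transition state lies at 58% of the stretch of the path in which the bonds change, and judged by how far the bond changes have come, the transition state is central. On the resting place, the path runs in one stage.

For each of the two carbon-oxygen bonds the calculation also marks a midpoint of its change. C2-O1 is half changed at 59% of the stretch of the path in which the bonds change. C3-O1 is half changed at 57% of that stretch.

Now the height itself. The calculation puts on this hydroxyl shift a barrier of 57.0 kcal/mol in electronic energy above the minimum at the reactant end of the path at B3LYP-D3(BJ)/def2-SVP in the gas phase. Energies recomputed on the same geometries give a barrier of 55.4 kcal/mol in electronic energy above the minimum at the reactant end of the path at ωB97M-V/def2-TZVP//B3LYP-D3(BJ)/def2-SVP in the gas phase.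

What remains is the product end of the stretch. The things to look at there are the bond from O1 to its new carbon C2 and the distance to the carbon it has left, C3. By the calculation, 99% into the stretch of the path in which the bonds change, the electronic energy at B3LYP-D3(BJ)/def2-SVP in the gas phase stands at 43.3 kcal/mol above the minimum at the reactant end of the path; C2-O1 is 1.47 Å long (bond order 0.87), C3-O1 is 2.28 Å long (0.08).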